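In `C[C:5]1=[CH:6][CH2:1][C:7](c2ccc(C(F)(F)F)cc2)=[CH:2][CH2:4]1>>C[c:5]1[cH:6][cH:1][c:7](-c2ccc(C(F)(F)F)cc2)[cH:2][cH:4]1.[H][H]`, the reacting carbons C1 and C4 each have one substituted neighbour: C7, beside C1, bears a phenyl ring with a trifluoromethyl group para to the ring junction, and C5, beside C4, bears a methyl group. As drawn, from left to right, this step is a loss of dihydrogen from a cyclohexa-1,4-diene to an arene. C1 and C4 are the two methylene carbons of the six-membered ring of the reactant, and they stand para to each other. Their remaining ring neighbours, C6 and C2, each carry one hydrogen and no other group. The ring of the reactant holds two double bonds, C6-C5 and C2-C7, each joining a carbon with one hydrogen to a carbon with a substituent. Of the four hydrogens on the methylene carbons, H1 on C1 and H4 on C4 are the two that react. The H1-C1 and C4-H4 bonds break, the H1-H4 bond forms, and the two hydrogens leave as one molecule. C1-C6, C1-C7, C5-C4 and C4-C2, drawn single in the reactant, gain double-bond character. C6-C5 and C2-C7, drawn double in the reactant, become bonds of the arene ring. In the product, C1 and C4 each carry one hydrogen, and the molecule consists of two linked arene rings, one with the methyl group and one with the trifluoromethyl group. A barrier is counted from the reactant at its lowest located minimum; one level serves throughout, B3LYP-D3(BJ)/def2-SVP, and the energies are electronic; the geometries are those optimised in the gas phase, and a solvent model enters by single-point energies on them. From the gas phase to a conductor-like polarizable continuum model of acetonitrile this step's barrier goes from 46.3 kcal/mol to 46.0 kcal/mol, a shift of -0.3 kcal/mol with the change of medium. With 117 steps of this class counted, the same change of medium shifts the barrier by -0.3 kcal/mol in the median, and by -0.5 kcal/mol to -0.1 kcal/mol in eight of ten; this step, itself counted, lies within that span. Turning to a further step of this class, the barrier in the conductor-like model of acetonitrile is estimated as the one in the gas phase less 0.3 kcal/mol; the margin on that is 0.2 kcal/mol, the span's greatest distance from the median; the margin takes up the spread of the shift: how near a continuum model comes to a real solvent is another matter; more than half of the median shift is margin here (0.2 kcal/mol of 0.3 kcal/mol): the direction carries to a further step, the size much less so. For the step at hand, 46.3 kcal/mol less 0.3 kcal/mol gives 46.0 kcal/mol, the very value computed in the conductor-like model of acetonitrile, to the tenth; the barrier in the gas phase, left as it is, lies 0.3 kcal/mol from the value computed in the conductor-like model of acetonitrile.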